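What can I read off this step from its two structures alone?

Let us begin with the groups at the reacting atoms, as the drawing has them: `CC(C)C[CH2:1][C:5][O:3]C>>CC(C)C/[CH:1]=[CH:5]\[O:3]C`. C5 carries a methoxy group, attached through O3, and C1, its neighbour, carries an isobutyl chain along with H1 and one further hydrogen. As drawn, from left to right, this step is a 1,2-shift of hydrogen in a singlet carbene.

On the left stands `C[O:3][C:5][CH2:1]CC(C)C`, a carbene with its carbene centre at C5, and C5 bears no hydrogen there. On the right stands `C[O:3]/[CH:5]=[CH:1]\CC(C)C`, an enol ether, in which C5 and C1 are the two carbons of the double bond and each bears one hydrogen. Now take the bonds one at a time. H1-C5 is new on the product side: it forms. H1-C1 is gone from the product side: it breaks. C1-C5, drawn single on the left, rises to a double bond on the right.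

Energies, geometries and harmonic frequencies alike come from B3LYP-D3(BJ)/def2-SVP, gas phase; the two reaction energies told here are taken between the reactant and the product, each at its lowest located minimum, as the product side's energy less the reactant side's; in this class one molecule becomes another; 298.15 K, every species an ideal gas at 1 atm. This step's reaction energy is -43.0 kcal/mol in electronic energy and -42.9 kcal/mol in free energy: a correction of +0.1 kcal/mol. This correction is made of +0.8 kcal/mol in zero-point energy and thermal enthalpy and -0.7 kcal/mol in the entropy term. Across all classes, over 14,077 computed steps in which one molecule becomes another (none larger than 26 non-hydrogen atoms), the correction has a median of 0.0 kcal/mol, and four in five lie between -1.7 kcal/mol and +2.8 kcal/mol; where no class is known, nothing is added to the electronic reaction energy; keep a margin of 2.8 kcal/mol. Narrowed to this class (117 counted steps) the median correction is +1.7 kcal/mol and four in five fall between +0.3 kcal/mol and +2.8 kcal/mol; the step told here stands under that range. The finer rule puts the reaction energy in free energy of a further step of the class at its electronic reaction energy plus 1.7 kcal/mol, margin 1.4 kcal/mol (how far that range reaches from its median); such a margin covers the correction alone and says nothing of how accurate either reaction energy is. Here the rule by the count of molecules leaves -43.0 kcal/mol as it stands, and the calculation gives -42.9 kcal/mol: a gap of 0.1 kcal/mol, inside that rule's margin of 2.8 kcal/mol. Worked with the class's median, -43.0 kcal/mol plus 1.7 kcal/mol comes to -41.3 kcal/mol, 1.6 kcal/mol from the computed -42.9 kcal/mol, outside the class's margin of 1.4 kcal/mol; the nearer estimate is the coarser one.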